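In the reaction `CC(=O)[CH:7]=[N+:2]=[N-:8].CN(C)[C:6]#[N:1]>>CC(=O)[C@@H:7]1[N:2]=[N:8][N:1]=[C:6]1N(C)C`, an acetyl group sits on C7 of the diazo compound and a dimethylamino group sits on C6 of the nitrile. The step drawn here, read from left to right, is a 1,3-dipolar cycloaddition of a diazo compound to a nitrile. The diazo compound offers a chain of three reacting atoms. C7 carries the acetyl group and one hydrogen and is double-bonded to N2. N2 stands in the middle of the chain and bears a formal positive charge. N8 stands at the end of the chain, is double-bonded to N2 and bears a formal negative charge. The carbonyl carbon of the acetyl group is attached directly to C7, and the methyl group of the acetyl group lies beyond that carbon. The nitrile offers two reacting atoms, C6 and N1, joined by a triple bond. C6 carries the amino nitrogen with its two methyl groups, and N1 is the terminal atom of the nitrile. Neither molecule contains a ring. Two bonds must form: C7-C6 links the carbon of the diazo compound to the nitrile carbon, and N8-N1 links the terminal nitrogen of the diazo compound to the nitrile nitrogen. C7-N2 drops to a single bond, and C6-N1 drops to a double bond. The bond between N2 and N8 is drawn double on both sides of the arrow. The product contains a new ring of five atoms and carries no formal charges. In this ring, C7 is a stereocentre bearing the acetyl group and one hydrogen, and C6 bears the dimethylamino group. Both barriers are electronic energies in the gas phase, counted from the separated molecules, on geometries from B3LYP-D3(BJ)/def2-SVP. The barrier of this step: 27.4 kcal/mol at B3LYP/def2-SVP; 19.9 kcal/mol at B3LYP-D3(BJ)/def2-SVP; the move, -7.5 kcal/mol. In its class, 47 steps computed alike, the same change comes to -6.6 kcal/mol in the median and to between -8.7 kcal/mol and -5.2 kcal/mol in eight of ten: this step lies inside that span. What to allow for on a next step of this class computed alike: 2.1 kcal/mol around the barrier at B3LYP/def2-SVP with the class's median added, as in eight of ten or more of these steps. This step's own sum, 20.8 kcal/mol, misses its barrier at B3LYP-D3(BJ)/def2-SVP by 0.9 kcal/mol: within the allowance; taken as it is, the barrier at B3LYP/def2-SVP misses that at B3LYP-D3(BJ)/def2-SVP by 7.5 kcal/mol; this step is one of the 47 steps counted.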